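In `N[CH:9]([CH3:4])[CH:7](O)[CH:3]=[CH2:1]>>O/[CH:7]=[CH:3]\[CH3:1].N[CH:9]=[CH2:4]` C1-H4 forms. C4-H4 and C7-C9 break. A carbon-hydrogen bond forms, a carbon-carbon bond breaks, a carbon-hydrogen bond breaks, two carbon-carbon single bonds become double bonds and a carbon-carbon double bond becomes a single bond: this step and the other members of its class, steps that start from one molecule, taken from two public data sets and computed anew, share this pattern of bonds. Of a structure only the changing bonds, and which of them have an atom in common, decide on membership; 10 non-hydrogen atoms is the largest member's size. The reactant is an open-chain amino alcohol with five carbons in a row. C1 is the methylene end of a vinyl group and is double-bonded to C3. C3 is joined to C7, which carries a hydroxyl group and one hydrogen. C7 is joined to C9, which carries an amino group and one hydrogen. C4 is the methyl carbon on C9, and H4 is one of its three hydrogens, the one that C1 takes up. Loss of C7-C9 divides the chain into two parts. At the saddle point the reacting atoms C1, C3, C7, C9, C4 and H4 form a ring of six atoms. The products are two molecules. One is an enol: C7-C3 rises to a double bond, C3-C1 drops to a single bond, C1 is a methyl carbon bearing the former H4, and C7 bears the hydroxyl group cis to that methyl group. The other is ethenamine: C9-C4 rises to a double bond, with the amino group on C9 and C4 as a methylene end. Gas phase, electronic energies, barriers from the minimum at the reactant end of the path; the geometries come from B3LYP-D3(BJ)/def2-SVP. This step's barrier reads 47.2 kcal/mol at B3LYP-D3(BJ)/def2-SVP and 57.3 kcal/mol at ωB97M-V/def2-TZVP, a move by +10.1 kcal/mol. Its class, 50 steps computed alike, has a median of +6.9 kcal/mol for that change, with eight of ten from +5.2 kcal/mol to +10.1 kcal/mol: this step lies at the upper edge of that span. For a next step of this class computed alike, add the class's median to its barrier at B3LYP-D3(BJ)/def2-SVP and allow 3.2 kcal/mol either way for the barrier at ωB97M-V/def2-TZVP: eight of ten or more of the counted steps lay inside. If nothing is added, this step's barrier at B3LYP-D3(BJ)/def2-SVP is 10.1 kcal/mol off the one at ωB97M-V/def2-TZVP; with the median added the sum reads 54.1 kcal/mol and misses by 3.2 kcal/mol: within the allowance. The 50 steps counted include this step.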